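Start with the drawing, `C=[C:5](C)[C:8](=[O:3])[NH:1]N>>[O+:3]#[C-:8].C=[C:5](C)[NH:1]N`: C8 is a carbonyl carbon with O3 on it, and it sits between C5, an alkene carbon that also bears a methyl group and a methylene end, and N1, which bears one hydrogen and an amino nitrogen. In this step a carbon-nitrogen bond forms, a carbon-carbon bond breaks, a carbon-nitrogen bond breaks and a carbon-oxygen double bond becomes a triple bond; the steps of its class, steps that start from one molecule, taken from a public data set and computed anew, all share this pattern of bonds between the same elements. For the class it counts which bonds change and which of them share an atom, nothing else in the molecule; no member has more than 10 non-hydrogen atoms. Note to self: the reactant is an acyl hydrazide, and everything here happens around C8, the one carbon bonded to both C5 and N1. C8 is cut from both of those neighbours: C8-C5 breaks and N1-C8 breaks. C8-O3 becomes a triple bond, and that pair departs as carbon monoxide, drawn with a formal negative charge on C8 and a formal positive charge on O3. In the same step N1-C5 forms, a new bond between two atoms that the reactant holds apart through C8. One molecule gives two here. The other product is a hydrazine with an alkenyl group on N1: C5 now bears the methyl group, the methylene end and N1. At the saddle point three of the four labelled atoms form a ring, and the other labelled atom lies outside it. Both barriers are electronic energies in the gas phase, counted from the minimum at the reactant end of the path, on geometries from B3LYP-D3(BJ)/def2-SVP. The barrier of this step: 89.7 kcal/mol at B3LYP-D3(BJ)/def2-SVP; 92.2 kcal/mol at ωB97M-V/def2-TZVP; the move, +2.5 kcal/mol. Eight of ten of the 61 steps of its class computed alike show a move between -2.5 kcal/mol and +2.6 kcal/mol, with a median of 0.0 kcal/mol: this step lies inside that span. The class's median move is small, 0.0 kcal/mol, so it is the allowance that counts; for a next step of this class computed alike, add the class's median to its barrier at B3LYP-D3(BJ)/def2-SVP and allow 2.6 kcal/mol either way for the barrier at ωB97M-V/def2-TZVP: of the steps counted, eight of ten or more bear that out. If nothing is added, this step's barrier at B3LYP-D3(BJ)/def2-SVP is 2.5 kcal/mol off the one at ωB97M-V/def2-TZVP; the sum with the median, 89.7 kcal/mol, is 2.5 kcal/mol off, within the allowance. This step is itself among the 61 steps counted.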